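`CO[C:5](=[CH2:2])[O:8][CH2:4]/[CH:6]=[CH:1]/C1OCCO1>>CO[C:5]([CH2:2][C@@H:1](C1OCCO1)[CH:6]=[CH2:4])=[O:8]`

`CO[C:5](=[CH2:2])[O:8][CH2:4]/[CH:6]=[CH:1]/c1ccco1>>CO[C:5]([CH2:2][C@H:1](c1ccco1)[CH:6]=[CH2:4])=[O:8]`

Each of the two reactions drawn here, read from left to right, is a Claisen-type [3,3]-sigmatropic rearrangement of an allyl vinyl or allyl aryl ether, sulfide or amine.

Both reactions share one reacting chain of six atoms. In the 1,3-dioxolan-2-yl member and the 2-furyl member alike, C5 carries a methoxy group, a double bond to the methylene carbon C2, and the ether oxygen O8. O8 links C5 to the allyl chain, which runs from the methylene carbon C4 to C6 and on to C1, with a double bond between C6 and C1. In both reactions, the C2-C1 bond forms and the O8-C4 bond breaks. C5-O8 and C4-C6 each rise to a double bond, while C2-C5 and C6-C1 each drop to a single bond. The one group that differs stands on C1, an atom of the new bond. The 1,3-dioxolan-2-yl member has there a saturated ring of three carbons and two oxygens, joined through the carbon between the two oxygens. The 2-furyl member has a furan ring, joined through a carbon next to the ring oxygen. Each product is a methyl ester: C5 bears the methoxy group and the carbonyl oxygen O8, and the methylene carbon C2 links C5 to C1. In each product, C1 holds one hydrogen, the group that differs and a vinyl group of C6 and C4.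

One set of geometries, from B3LYP-D3(BJ)/def2-SVP, serves both levels; both members' barriers are counted from the reactant at its lowest located minimum; every barrier below is an electronic energy in the gas phase; which barrier is the lower is said only for gaps over 1.0 kcal/mol. The members are compared by their boat transition states, and the chair ones are left out.

At B3LYP-D3(BJ)/def2-SVP, the 1,3-dioxolan-2-yl member has a barrier of 19.8 kcal/mol and the 2-furyl member one of 21.6 kcal/mol; the gap is 1.8 kcal/mol, and the lower barrier is the 1,3-dioxolan-2-yl member's.

The 1,3-dioxolan-2-yl member's barrier stands at 26.5 kcal/mol and the 2-furyl member's at 27.5 kcal/mol at ωB97M-V/def2-TZVP: the two lie 1.0 kcal/mol apart, too close to call.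

Going from B3LYP-D3(BJ)/def2-SVP to ωB97M-V/def2-TZVP, the barrier of the 1,3-dioxolan-2-yl member moves by +6.7 kcal/mol, that of the 2-furyl member by +5.9 kcal/mol: the gap (the 2-furyl member's barrier less the 1,3-dioxolan-2-yl member's) goes from +1.8 kcal/mol to +1.0 kcal/mol and so moves by 0.8 kcal/mol.

Across 1,459 counted pairs of 1,490 reactions in this class, the same change of level moves a barrier by 6.2 kcal/mol in the median and a pair's gap by 0.5 kcal/mol, sizes without sign; eight of ten gaps move by 1.1 kcal/mol or less; where the gap is called at B3LYP-D3(BJ)/def2-SVP, in 841 pairs, the order holds at ωB97M-V/def2-TZVP in 701, turns in 2 and is too close to call in 138; this pair is one of those counted.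

When a further pair of the class is taken up, the gap at B3LYP-D3(BJ)/def2-SVP carries over to ωB97M-V/def2-TZVP as it is, within 1.1 kcal/mol in eight cases of ten; a single barrier is another matter: its median move, 6.2 kcal/mol, is at least twice the gap's, 0.5 kcal/mol; these numbers are on the change of level alone, not on how true either level is.

With 0.8 kcal/mol, the move of this pair's gap lies within the 1.1 kcal/mol that eight of ten keep; the 1,3-dioxolan-2-yl member has the lower barrier at B3LYP-D3(BJ)/def2-SVP; at ωB97M-V/def2-TZVP the two are too close to call.

How often such an estimate holds was counted on some computed cases of the class; for further cases it may hold less often.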